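The step as drawn: `c1c(F)ccc(C(F)(F)[c:2]2nc(N[C@H]3CC[C@@H](CC3)O)nc(Nc3sc(cn3)Cc3ccccc3)[cH:6]2)c1.[CH3:9]>>C1C[C@H](CC[C@@H]1O)NC1=N[C](Nc2ncc(s2)Cc2ccccc2)[C@@H:6]([C:2](=N1)C(c1ccc(F)cc1)(F)F)[CH3:9]`. C6 is a ring carbon bearing one hydrogen. One neighbour is C2, which carries a carbon with two fluorines, and that carbon is joined to a fluorophenyl ring. The other neighbour of C6 is a ring carbon with an amino link to a five-membered ring of sulfur, nitrogen and carbon, which bears a benzyl group. A second amino link, on the ring carbon between the two ring nitrogens, leads to a cyclohexane ring bearing a hydroxyl group. C9 is the carbon of the methyl radical. What happens here is an addition of a small carbon radical to a carbon of a six-membered aromatic ring. One bond forms, C6-C9, and in the product C6 holds both its hydrogen and the methyl group. C6-C2, a bond of the aromatic ring in the reactant, falls to a single bond in the product. The product is drawn with its unpaired electron on the ring carbon next to C6 that carries the amino link.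

How close do C6 and C9 stand at the saddle point, and how much has C6-C2 changed there? The saddle point has C6-C9 measuring 2.19 Å in the transition structure, with a C6-C2 separation of 1.39 Å at the saddle point. The reactant has C6-C2 measuring 1.37 Å at the reactant end of the path. The product has a C6-C2 distance of 1.50 Å at the path's end and C6-C9 at 1.54 Å at the path's product end.

What does reaching that saddle point cost, and where do the two sides lie in energy? For these questions, barriers count from the separated molecules, in gas-phase electronic energy. Behind the energies and geometries stands a neural network potential named OrbMol v2. The calculation returns a 6.5 kcal/mol barrier. The step comes with a reaction energy that comes to -22.2 kcal/mol between the isolated, relaxed molecules of the two sides. The barrier is that of a single starting conformer. The potential aims to copy ωB97M-V with def2-TZVPD. To agree with DFT on like steps, the energy of the separated reactants was raised by four tenths of a kcal/mol.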